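`COc1ccccc1C[CH2:9][C:4](=O)[CH:7]=[N+:1]=[N-:3]>>COc1ccccc1C[CH2:9][CH:7]=[C:4]=O.[N:1]#[N:3]`

`O=[C:4]([CH:7]=[N+:1]=[N-:3])[CH2:9]CC1CCC1>>[N:3]#[N:1].O=[C:4]=[CH:7][CH2:9]CC1CCC1`

Read from left to right, both reactions drawn here are of one class: each is a Wolff rearrangement.

The single change between the two structures is the group at the far end of the chain: the 2-methoxyphenyl member carries a 2-methoxyphenyl group there, the cyclobutyl member a cyclobutyl group. The 2-methoxyphenyl group is a benzene ring with a methoxy group on the ring carbon next to the point of attachment. The cyclobutyl group is a saturated ring of four carbons, joined to the chain through one of them. Each reactant is a diazoketone: the carbonyl carbon C4 is bonded to the methylene carbon C9 and to the diazo carbon C7, which bears one hydrogen and the nitrogen N1, itself bonded to the terminal nitrogen N3. The bonds that change are the same in both members. C7-N1 breaks, C9-C4 breaks and C9-C7 forms, and C4-C7 rises to a double bond and N1-N3 to a triple bond. C9 is bonded to one further methylene carbon, which carries no label, and the varied group is attached to that carbon. The group thus stands on no reacting atom; its point of attachment lies next to C9. Each reaction gives molecular nitrogen, from N1 and N3, and a ketene, in which C4 keeps its oxygen and C7 carries the chain through C9.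

The kind of energy and the medium stay the same throughout: electronic energy, in the gas phase; no lower barrier is named where the two lie within 1.0 kcal/mol; each structure is the one optimised at B3LYP-D3(BJ)/def2-SVP, whatever the level of its energy; either member's barrier starts from the reactant at its lowest located minimum.

The barriers at B3LYP-D3(BJ)/def2-SVP are 44.6 kcal/mol for the 2-methoxyphenyl member and 43.6 kcal/mol for the cyclobutyl member: the two lie 1.0 kcal/mol apart, too close to call.

The 2-methoxyphenyl member comes to a barrier of 39.2 kcal/mol at B3LYP-D3(BJ)/def2-TZVP, the cyclobutyl member to one of 37.7 kcal/mol: the cyclobutyl member has the lower barrier, by 1.5 kcal/mol.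

The barriers move by -5.4 kcal/mol for the 2-methoxyphenyl member and by -5.9 kcal/mol for the cyclobutyl member between B3LYP-D3(BJ)/def2-SVP and B3LYP-D3(BJ)/def2-TZVP; the cyclobutyl member's barrier less the 2-methoxyphenyl member's makes a gap of -1.0 kcal/mol before the change and of -1.5 kcal/mol after, a move of 0.5 kcal/mol.

Among 135 counted pairs that 108 reactions of the class form, barriers move by 5.9 kcal/mol in the median, gaps by 0.6 kcal/mol, each taken without its sign; in eight of ten pairs the gap moves by 1.1 kcal/mol at most; where the gap is called at B3LYP-D3(BJ)/def2-SVP, in 64 pairs, the order holds at B3LYP-D3(BJ)/def2-TZVP in 52, turns in none and is too close to call in 12; the count takes in this pair too.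

Turning to a further pair of the class, the gap at B3LYP-D3(BJ)/def2-SVP carries over to B3LYP-D3(BJ)/def2-TZVP as it is, within 1.1 kcal/mol in eight cases of ten; a barrier by itself moves by 5.9 kcal/mol in the median, at least twice as far as a gap (0.6 kcal/mol); what is counted is what the change of level does to a pair's gap, not the error of either level.

This pair's own move of the gap, 0.5 kcal/mol, lies within the 1.1 kcal/mol that covers eight cases of ten; too close to call at B3LYP-D3(BJ)/def2-SVP, the pair's order is called at B3LYP-D3(BJ)/def2-TZVP: the cyclobutyl member has the lower barrier.

How often such an estimate holds was counted on some computed cases of the class; for further cases it may hold less often.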